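`[N-:1]=[N+:2]=[O:9].COC(=O)OC[C:5]#[CH:4]`

Two bonds have to be made, O9-C5 and N1-C4, and the reaction as drawn is `[N-:1]=[N+:2]=[O:9].COC(=O)OC[C:5]#[CH:4]>>COC(=O)OC[c:5]1[o:9][n:2][n:1][cH:4]1`. The step drawn here, read from left to right, is a 1,3-dipolar cycloaddition of nitrous oxide to an alkyne.

Nothing in the drawing is cut apart. O9, N2 and N1 stay linked as a chain through O9-N2 and N2-N1, and C5 stays joined to C4 through C5-C4. No atom is lost either: every atom of the two reactants stands in the drawn product.

Nitrous oxide, `[N-:1]=[N+:2]=[O:9]`, is a chain of three atoms. N1 at one end carries the formal negative charge, N2 in the middle carries the formal positive charge, and O9 at the other end carries none. The alkyne, `[CH:4]#[C:5]COC(=O)OC`, has its triple bond between C5 and C4. C4 bears a hydrogen, and C5 bears the methylene group of the side chain, which ends in a methyl carbonate.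

The two ends of the chain become bonded to the two carbons, O9 to C5 and N1 to C4, while N2 takes on no new neighbour. Each carbon of the alkyne takes one new bond. The ring so closed, in `COC(=O)OC[c:5]1[cH:4][n:1][n:2][o:9]1`, counts five atoms, one oxygen, two nitrogens and two carbons, with the side chain on C5 and the hydrogen on C4.

Energies and bond orders now enter. Unless the sentence names something else, read every energy as electronic energy at B3LYP-D3(BJ)/def2-SVP in the gas phase and every barrier as measured from the complex of the two partners. The bond orders are of Wiberg's kind, in the IAO basis and the charges are IAO charges.

Look at the pairs O9 and C5, N1 and C4. 26% of the way along the stretch of the path in which the bonds change, the electronic energy at B3LYP-D3(BJ)/def2-SVP in the gas phase lies 25.3 kcal/mol above the complex of the two partners; O9-C5 measures 2.21 Å (bond order 0.20), N1-C4 measures 2.08 Å (0.30).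

Where does the transition state lie? 33% of the stretch of the path in which the bonds change lies before the transition state.

How high does it stand? The climb comes out as a barrier of 26.0 kcal/mol above the complex of the two partners, in electronic energy at B3LYP-D3(BJ)/def2-SVP in the gas phase. Beside it stands a barrier of 30.1 kcal/mol above the complex of the two partners, in electronic energy at ωB97M-V/def2-TZVP//B3LYP-D3(BJ)/def2-SVP in the gas phase.

How far have the bond changes come at that saddle point? Judged by how far the bond changes have come at the transition state, 27% on average (under 40% early, over 60% late), the transition state is early; the per cent of the stretch says where it lies on the way, which is another measure. Along the path the bonds change in one stage.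

Turn again to the pairs O9 and C5, N1 and C4, now on the other side of the saddle point. 75% of the way along the stretch of the path in which the bonds change, the electronic energy at B3LYP-D3(BJ)/def2-SVP in the gas phase lies 6.3 kcal/mol below the complex of the two partners; O9-C5 measures 1.72 Å (bond order 0.80), N1-C4 measures 1.53 Å (1.02). From the point at 75% of that stretch the energy has 36.0 kcal/mol yet to fall to the minimum at the product end of the path. The step has a reaction energy that comes to -42.3 kcal/mol between the minima at the two ends of the path, in electronic energy at B3LYP-D3(BJ)/def2-SVP in the gas phase.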